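`CC(=O)OC[CH2:7][N+:2]#[C-:5]`

C7-C5 is the bond to be made and C7-N2 the bond to be broken in `CC(=O)OC[CH2:7][N+:2]#[C-:5]>>CC(=O)OC[CH2:7][C:5]#[N:2]`. As drawn, from left to right, this step is a rearrangement of an isocyanide to a nitrile. The molecule on the left is an acetate ester whose alcohol part is a chain of two methylene carbons ending in an isocyano group. C7 is the methylene carbon at the end of that chain, and here it is bonded to N2, the nitrogen of the group. N2 carries a formal positive charge and is triply bonded to the terminal atom C5, which carries a formal negative charge. The molecule on the right is an acetate ester whose chain ends in a cyano group. There C7 is bonded to C5, C5 is triply bonded to the terminal atom N2, and neither atom carries a formal charge. C7 bears two hydrogens, and its other carbon neighbour bears the ester oxygen. Both levels are run on one set of geometries, from B3LYP-D3(BJ)/def2-SVP; reaction energies are differences between the reactant and the product, each at its lowest located minimum; electronic energies in the gas phase are used throughout. At B3LYP-D3(BJ)/def2-SVP this step's reaction energy is -19.9 kcal/mol; at ωB97M-V/def2-TZVP it is -20.3 kcal/mol; that is a shift of -0.4 kcal/mol. Among the 192 steps counted for this class, the median shift is -0.5 kcal/mol, with eight of ten between -0.6 kcal/mol and -0.3 kcal/mol; among those counted, this step lies inside that span. As to a further step of the class, take 0.5 kcal/mol off the value at B3LYP-D3(BJ)/def2-SVP, and the result estimates that step's reaction energy at ωB97M-V/def2-TZVP, usually to within 0.2 kcal/mol, as far as that span reaches from the median; that margin is on the change of level alone. On this step: -19.9 kcal/mol less 0.5 kcal/mol gives -20.4 kcal/mol; at ωB97M-V/def2-TZVP the calculation gives -20.3 kcal/mol; the difference, 0.1 kcal/mol, is inside the margin.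

How often such an estimate holds was counted on some computed cases of the class; for further cases it may hold less often.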